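The problem as it is set: for the step `C/N=[CH:2]\[C:1](=[O:3])[NH:5]O>>[O+:3]#[C-:1].C/N=[CH:2]\[NH:5]O`, how high is the barrier, and how long are the bonds N5-C2, C1-C2 and N5-C1 at the transition state? The convention of the answer is this: what follows is electronic energy at B3LYP-D3/TZVP in the gas phase wherever nothing else is named, with each barrier counted from the reactant as the data set optimised it on its own. The saddle point and the energies, at B3LYP-D3/TZVP, come from the RGD1 data set, which assigned the saddle point to this reaction with a trained classifier and reports no path followed from it at a DFT level; ours, on the data set's geometries, are the bond orders and charges, at B3LYP-D3(BJ)/def2-SVP.

The solution begins with the drawn structures. In the reactant `C/N=[CH:2]\[C:1](=[O:3])[NH:5]O`, the carbonyl carbon C1 is bonded to the imine carbon C2, to the oxygen O3 and to the nitrogen N5, which carries a hydrogen and a hydroxyl group. On the product side stand two molecules, `[C-:1]#[O+:3]` and `C/N=[CH:2]\[NH:5]O`. In the second of them N5 is bonded directly to C2, and C1 has kept O3 alone. Three bonds therefore change as drawn: N5-C2 forms, C1-C2 breaks, and N5-C1 breaks. The three atoms involved are C1, C2 and N5, so the reacting atoms at the saddle point make a ring of three.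

What would one expect from these structures alone? The forecaster reasoned that the lone pair on N5 would be sharpened as a nucleophile by the neighbouring hydroxyl oxygen, and that the imine carbon would take it up as an electrophile, which should help the new bond. Against this, the forecaster argued that the same lone pair would have to be withdrawn from its conjugation with the carbonyl group, and that a carbon bonded only to oxygen would have to be released with no outside help. The forecaster judged that a triangular arrangement of this kind should be costly, and its guessed barrier was set accordingly. On the geometry, the forecaster pictured the migrating nitrogen roughly between its old and new partners. It expected the old bond to C1 to be stretched beyond an amide bond but to be shorter than the incipient bond to C2.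

The energy comes next. The calculation gives a barrier in electronic energy at B3LYP-D3/TZVP in the gas phase (above the reactant as the data set optimised it on its own) that comes to 71.9 kcal/mol. On the height of the barrier: the blind forecast of 58.0 kcal/mol for the barrier in electronic energy at B3LYP-D3/TZVP in the gas phase (above the reactant as the data set optimised it on its own) lies 13.9 kcal/mol under the calculated value. For the balance of the two sides the calculation gives a reaction energy of 11.6 kcal/mol in electronic energy at B3LYP-D3/TZVP in the gas phase (between the molecules of the two sides, each as the data set optimised it on its own). The back reaction, in which the two products recombine, has a reverse barrier of 60.3 kcal/mol in electronic energy at B3LYP-D3/TZVP in the gas phase (above the separate products, each as the data set optimised it on its own).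

The geometry of the three-membered ring is the second question. The calculated saddle point shows lengths of 1.84 Å for N5-C2 and 1.99 Å for C1-C2 and 1.53 Å for N5-C1 at the transition state. On the bond that forms: the forecast of 1.82 Å for N5-C2 is 0.02 Å shorter than the calculated value and counts as a hit. On the carbon-nitrogen bond that breaks: the forecast of 1.72 Å for N5-C1 is 0.19 Å longer than the calculated value.

How far each bond has changed is a matter of bond orders, and a word on their definition is needed: charges are IAO charges and bond orders are Wiberg bond orders in the IAO basis, at B3LYP-D3(BJ)/def2-SVP on the data set's geometries. For the two bonds that C1 gives up, the bond order of C1-C2 at the transition state, 0.38, is smaller than that of N5-C1, 0.89. In shares of the whole change, C1-C2 stands at 58% of its change in bond order at the transition state, and N5-C1 stands at 28% of its change in bond order. The calculation's reading of these two bonds is that at the transition state, C1-C2 is further along than N5-C1. For the new bond, N5-C2 stands at 44% of its change in bond order at the transition state. Over all three, on average the three forming and breaking bonds stand at 43% of their change in bond order, and this is a central transition state. The carbonyl bond, drawn double in the reactant, appears in the calculation as C1-O3 with a bond order of 1.85 at the transition state.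

The answer: a barrier of 71.9 kcal/mol in electronic energy at B3LYP-D3/TZVP in the gas phase (above the reactant as the data set optimised it on its own); N5-C2 at 1.84 Å and C1-C2 at 1.99 Å and N5-C1 at 1.53 Å at the transition state.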